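How high is the barrier for an acetate group to leave its carbon and carry off a hydrogen from the adjacent carbon? The reaction as drawn is `c1ccc(cc1)[C@@H]1CCN(c2n1nc(Nc1cc(c(cc1)-n1cnc(C)c1)OC)n2)[CH2:4][C:8](C)([O:1][C:2](C)=[O:5])C>>c1(Nc2nc3N(CC[C@H](n3n2)c2ccccc2)[CH:4]=[C:8](C)C)ccc(c(c1)OC)-n1cc(nc1)C.C[C:2](=[O:1])[OH:5]`. The drawing shows a loss of acetic acid from an acetate.

In the reactant, C8 bears two methyl groups and the acetate oxygen O1. C4 is the methylene carbon between C8 and a nitrogen of the fused ring system, and it carries H4. The atom that receives H4 is O5, the carbonyl oxygen of the acetate. One bond forms, O5-H4, and two break, C8-O1 and C4-H4. In the alkene product, C4-C8 becomes double. In acetic acid, O1-C2 becomes double and C2-O5 becomes single.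

How long are the three forming and breaking bonds at the transition state, and what bond orders do they carry there? For reference, the computation finds a C8-O1 separation of 1.47 Å in the path's first minimum and a C4-H4 distance of 1.09 Å at the path's reactant end, and acetic acid has O5-H4 measuring 0.98 Å in the path's last minimum. The saddle point shows lengths of 1.37 Å for O5-H4 and 2.18 Å for C8-O1 and 1.27 Å for C4-H4. As for how far each bond has changed, bond orders are of Wiberg's kind, taken from GFN2-xTB. The transition state has a C8-O1 bond order of 0.21 in the transition state, a C4-H4 bond order of 0.52 and an O5-H4 bond order of 0.31. What of the bonds that change only in order, within the acetate unit and between C4 and C8? The same structure has an O1-C2 bond order of 1.52, a C2-O5 bond order of 1.39 and a C4-C8 bond order of 1.31.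

What does reaching this structure cost? The neural network potential OrbMol v2 gave both energies and geometries. The potential was fitted to ωB97M-V/def2-TZVPD. A small network taught on related steps at the potential's target DFT level corrected each electronic energy. Barriers start from the minimum on the reactant side, as gas-phase free energy (low modes after Grimme, 1 atm and 298 K). The calculation returns a barrier that comes to 37.3 kcal/mol. And where does the step end? For the two products, the same computation shows an energy change of 6.9 kcal/mol, from start to end of the path, where the products remain together as one complex. The path began from a single starting conformer. Thermal terms come from the potential without the correction.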